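Two molecules meet here, `c1ccc([N-:5][N+:9]#[CH:1])cc1` and `C1CC1[CH:8]=[CH2:3]`. In the nitrile imine, a phenyl ring sits on N5, which carries the negative formal charge. Next to N5 stands N9 with the positive formal charge, and N9 is joined by a triple bond to C1, a carbon that bears one hydrogen and no other group. N5 and C1 are the two ends of the chain N5, N9, C1. In the alkene, a cyclopropyl group sits on C8, and a double bond joins C8 to C3, a methylene end with two hydrogens.

The step as drawn is `c1ccc([N-:5][N+:9]#[CH:1])cc1.C1CC1[CH:8]=[CH2:3]>>c1ccc([N:5]2[N:9]=[CH:1][C@H:8](C3CC3)[CH2:3]2)cc1`. The step drawn here, read from left to right, is a 1,3-dipolar cycloaddition of a nitrile imine to an alkene.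

Two bonds form, C1-C8 and N5-C3. C8-C3 drops to a single bond. C1-N9, drawn triple in `C#[N+][N-]c1ccccc1`, is drawn double in `c1ccc([N:5]2[N:9]=[CH:1][C@H:8](C3CC3)[CH2:3]2)cc1`, and both formal charges are gone there. The product holds a five-membered ring, with the phenyl ring still on N5 and the cyclopropyl group still on C8, which is now a stereocentre.

These atoms can now be followed along the computed path. The setting, unless another is named: electronic energy, B3LYP-D3(BJ)/def2-SVP, the gas phase, with a barrier measured from the complex of the two partners. Bond orders are Wiberg bond orders in the IAO basis. The path has a single stage.

Take the pair C1 and C8 and the pair N5 and C3. In the calculation, 2% into the stretch of the path in which the bonds change, the electronic energy at B3LYP-D3(BJ)/def2-SVP in the gas phase stands at 6.5 kcal/mol above the complex of the two partners; C1-C8 is 2.71 Å long (bond order 0.06), N5-C3 is 2.67 Å long (0.05).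

Where does the transition state lie on the stretch in which C1-C8 and N5-C3 form? 30% of the stretch of the path in which the bonds change lies before the transition state.

Is that early or late for C1-C8 and N5-C3? Early or late is judged here by the bond orders: on average the two forming bonds have come 23% of their way at the transition state (early under 40%, late over 60%), which makes it early; the place on the way, in per cent of the stretch, is a second measure.

How high is the barrier on the way to C1-C8 and N5-C3? The computed climb is a barrier of 10.6 kcal/mol at B3LYP-D3(BJ)/def2-SVP in the gas phase, in electronic energy, above the complex of the two partners, with a barrier of 12.8 kcal/mol at ωB97M-V/def2-TZVP//B3LYP-D3(BJ)/def2-SVP in the gas phase, in electronic energy, above the complex of the two partners beside it.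

How long are C1-C8 and N5-C3 at the transition state, and what bond orders do they have there? 30% into the stretch of the path in which the bonds change, the electronic energy at B3LYP-D3(BJ)/def2-SVP in the gas phase stands at 10.6 kcal/mol above the complex of the two partners; C1-C8 is 2.30 Å long (bond order 0.26), N5-C3 is 2.45 Å long (0.20).

The point at 30% of that stretch is not the path's end: its energy stands 67.9 kcal/mol above the minimum at the product end of the path. The calculation gives a reaction energy of -57.3 kcal/mol at B3LYP-D3(BJ)/def2-SVP in the gas phase, in electronic energy, between the minima at the two ends of the path.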